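Let us begin with what the forecaster could see, and what not. It had the drawn structures, the list of bonds that change, the method and the medium. It had no length, no energy and no bond order from the calculation. You are in the same position for the next few minutes, so look at the reactant `[H]/N=[C:7](\[N:2]=[CH:3]/N)[CH:9](C)[CH3:4]` with me.

What does the drawing tell you? C7 carries an isopropyl group through C9, and C4 is one of the methyl carbons on C9, with H4 attached. On the other side C7 is joined to N2, and N2 is doubly bonded to C3, which bears an amino group. Count round: H4, C4, C9, C7, N2, C3. C3-H4 forms, C4-H4 breaks and C9-C7 breaks. The fragments that leave are `C=CC` and `N=C=NCN`.

Now the reasoning from the structures alone. The forecaster reasoned that a cyclic hydrogen transfer coupled to the cleavage of a carbon-carbon bond would demand a great deal of heavy-atom reorganisation. It reasoned that the bond to be cleaved was an unactivated single bond, so the barrier should be high. The forecaster thought that several features would soften this. An imine carbon as the hydrogen's destination was expected to help, since the neighbouring nitrogen could stabilise developing charge. The secondary carbon C9 was expected to make the cleavage cheaper. The amino group on C3 was expected to assist the transfer. For the geometry, the forecaster pictured the hydrogen about midway in its flight, so that C4-H4 should be stretched accordingly. It reasoned that C9-C7 should be lengthened a good deal, since the heavy-atom motion would be advanced in an energy-consuming fragmentation. The forecaster concluded that a synchronous ring weighed against that energy cost would give a central transition state.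

Where does the saddle point really sit? Start with geometry. In the starting minimum the optimised structure has C4-H4 measuring 1.10 Å at the reactant end of the path, and at the top of the path you find C4-H4 measuring 1.43 Å at the transition state. On this distance, the forecast of 1.40 Å for C4-H4 is 0.03 Å shorter than the calculated value and counts as a hit. What about the carbon-carbon bond? It begins with C9-C7 measuring 1.52 Å at the reactant end of the path and reaches C9-C7 measuring 2.12 Å at the transition state. The forecast of 2.12 Å for C9-C7 is exactly the calculated value and counts as a hit.

How do we judge how far each bond has come? A convention is needed here: charges are IAO charges and bond orders are Wiberg bond orders in the IAO basis, at B3LYP-D3(BJ)/def2-SVP. With that settled, C3-H4 has covered 57% of the way to its product bond order at the transition state, C4-H4 has covered 60% of the way to its product bond order and C9-C7 has covered 61% of the way to its product bond order. As an overall figure, the three forming and breaking bonds have made 60% of their change in bond order on average. Turning to the position of the saddle point along the path, the blind forecast that the transition state would be central holds: this is a central transition state.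

How high is the climb? You need one further convention: what follows is electronic energy at M06-2X/def2-TZVP on geometries from B3LYP-D3(BJ)/def2-SVP in the gas phase wherever nothing else is named, with each barrier counted from the minimum at the reactant end of the path. For this fragmentation the calculation gives a 72.4 kcal/mol barrier in electronic energy above the minimum at the reactant end of the path at M06-2X/def2-TZVP//B3LYP-D3(BJ)/def2-SVP in the gas phase. As for the height, the blind forecast of 43.0 kcal/mol for the barrier in electronic energy above the minimum at the reactant end of the path at M06-2X/def2-TZVP//B3LYP-D3(BJ)/def2-SVP in the gas phase lies 29.4 kcal/mol under the calculated value.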